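Before any number is quoted, which bonds have to change? In `CC(=O)[N-:5][N+:7](C)=[CH2:9].CC(=O)[C:8]#[CH:1]>>CC(=O)[N:5]1[N:7](C)[CH2:9][C:8](C(C)=O)=[CH:1]1` the bond C9-C8 forms and the bond N5-C1 forms. C9 is the methylene end of `[CH2:9]=[N+:7](C)[N-:5]C(C)=O`, and N5 is the nitrogen that bears the acetyl group and the negative formal charge. C8 and C1 are the two alkyne carbons of `[CH:1]#[C:8]C(C)=O`, with the acetyl group on C8. C9-N7 drops to a single bond, and C8-C1 drops to a double bond. N5, N7, C9, C8 and C1 are then joined in a row and back again, so the product `CC(=O)C1=CN(C(C)=O)N(C)C1` holds a ring of five atoms.

How high is the saddle point? That question needs a convention: what follows is electronic energy at ωB97M-V/def2-TZVP on geometries from B3LYP-D3(BJ)/def2-SVP in the gas phase wherever nothing else is named, with each barrier counted from the separated molecules. Under it, the computed result is a barrier of 7.0 kcal/mol in electronic energy above the separated molecules at ωB97M-V/def2-TZVP//B3LYP-D3(BJ)/def2-SVP in the gas phase.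

What does the kind of energy do to this number? With the vibrational ground state included, the same saddle point has a barrier of 8.1 kcal/mol in electronic energy with zero-point energy above the separated molecules at ωB97M-V/def2-TZVP//B3LYP-D3(BJ)/def2-SVP in the gas phase. The thermal terms lead to a barrier of 7.8 kcal/mol in enthalpy above the separated molecules at ωB97M-V/def2-TZVP//B3LYP-D3(BJ)/def2-SVP in the gas phase. Then comes the free energy, where going from electronic energy to free energy (harmonic, 1 atm) at B3LYP-D3(BJ)/def2-SVP in the gas phase raises the barrier, counted from the separated molecules, by 13.4 kcal/mol. At the text's own level this appears as a barrier of 20.4 kcal/mol in free energy (harmonic, 1 atm) above the separated molecules at ωB97M-V/def2-TZVP//B3LYP-D3(BJ)/def2-SVP in the gas phase.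

How are the soft vibrations handled? In the treatment after Grimme, the entropy of each vibration lies between that of a harmonic oscillator and that of a free rotor, nearer the rotor the softer the vibration is, while zero-point energy and enthalpy stay harmonic. With it the calculation finds a barrier of 21.2 kcal/mol in free energy (low modes after Grimme, 1 atm) above the separated molecules at ωB97M-V/def2-TZVP//B3LYP-D3(BJ)/def2-SVP in the gas phase.

What do other levels say on the same geometries? Here, keeping the structures of the saddle point and of the minima on both sides as B3LYP-D3(BJ)/def2-SVP gave them, the barrier in electronic energy above the separated molecules in the gas phase is 2.0 kcal/mol at B3LYP-D3(BJ)/def2-SVP, 5.9 kcal/mol at M06-2X/6-311+G(d,p), 0.9 kcal/mol at PBE0-D3(BJ)/def2-SVP, 6.5 kcal/mol at ωB97X-D/6-311+G(d,p) and 7.0 kcal/mol at ωB97M-V/def2-TZVP.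

What does a surrounding medium do? For acetonitrile, going from the gas phase to the SMD (solvation model based on density) continuum model of acetonitrile at B3LYP-D3(BJ)/def2-SVP, in electronic energy, raises the barrier, counted from the separated molecules, by 1.2 kcal/mol. For toluene, going from the gas phase to the SMD (solvation model based on density) continuum model of toluene at B3LYP-D3(BJ)/def2-SVP, in electronic energy, moves the barrier, counted from the separated molecules, by 0.5 kcal/mol, which counts as about the same.

Which standard state is meant? With the harmonic treatment and the other standard state, the step has a barrier of 18.5 kcal/mol in free energy (harmonic, 1 M) above the separated molecules at ωB97M-V/def2-TZVP//B3LYP-D3(BJ)/def2-SVP in the gas phase.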